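A: Start from `C[CH:7]([OH:1])[NH:9][C:6](=O)O`. C7 carries a methyl group, a hydrogen, the hydroxyl oxygen O1 and the nitrogen N9. N9 carries one hydrogen and the carboxyl carbon C6, which has a doubly bonded oxygen and a hydroxyl group of its own.

B: And the products?

A: `[H]/[N:9]=[CH:7]\C` and `O=[C:6](O)[OH:1]`. O1 ends up on C6 with its hydrogen still attached, and N9 stays with C7.

B: Then list the bonds.

A: C6-O1 forms. N9-C6 breaks. C7-O1 breaks. C7-N9 rises to a double bond. The four reacting atoms O1, C7, N9 and C6 make a ring of four atoms in the transition state.

B: So the hydroxyl group moves across that ring from one carbon to the other. What is open?

A: Three things. Where on the path does the transition state lie? How high is it? Do the two breaking bonds change one after the other, and in which sequence?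

B: Conventions, please, so that I can read what comes.

A: Two of them: energies are given in electronic energy at B3LYP-D3(BJ)/def2-SVP in the gas phase, unless something else is named, and a barrier is counted from the minimum at the reactant end of the path. And by bond order is meant the Wiberg bond order in the IAO basis, by charge the IAO charge.

B: Then take the reactant end. Where do O1 and C6 stand across the ring, and what do the two bonds that must go look like?

A: The calculation gives a point there: at 2% of the stretch of the path in which the bonds change the electronic energy at B3LYP-D3(BJ)/def2-SVP in the gas phase is 17.7 kcal/mol above the minimum at the reactant end of the path, with C6-O1 at 2.29 Å (bond order 0.03), N9-C6 at 1.42 Å (1.02), C7-O1 at 1.44 Å (0.94).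

B: Next I want the top. Look at the same three contacts, with O1 between its two carbons.

A: On its position, the transition state lies at 53% of the stretch of the path in which the bonds change. In the calculation, at 53% of the stretch of the path in which the bonds change the electronic energy at B3LYP-D3(BJ)/def2-SVP in the gas phase is 68.5 kcal/mol above the minimum at the reactant end of the path, with C6-O1 at 1.70 Å (bond order 0.54), N9-C6 at 1.60 Å (0.69), C7-O1 at 2.06 Å (0.32).

B: How does that place read in terms of the bond changes themselves?

A: Judged by how far the bond changes have come, the transition state is central.

B: And is there any intermediate stop on the way across?

A: The path has a single stage.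

B: The height, then, as a barrier.

A: The calculation gives a barrier of 68.5 kcal/mol in electronic energy above the minimum at the reactant end of the path at B3LYP-D3(BJ)/def2-SVP in the gas phase.

B: Is there a second functional on the same geometry?

A: Yes, and it gives a barrier of 68.2 kcal/mol in electronic energy above the minimum at the reactant end of the path at ωB97M-V/def2-TZVP//B3LYP-D3(BJ)/def2-SVP in the gas phase.

B: That leaves the sequence. O1 leaves C7, and C6 leaves N9. Which of these two breaking bonds goes ahead of the other?

A: At the top itself, at the transition state, C7-O1 is further along than N9-C6.

B: And over the whole course?

A: The calculation finds that along the path N9-C6 lags behind C7-O1.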